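Notes for later. Start at the reactant end, where both molecules still have every bond as drawn: `Cl[c:9]1nc[cH:5][n:3][n:4]1.CC(C)(C1CC1)[C:7]#[CH:1]>>CC(C)(C1CC1)[c:7]1[c:9](Cl)nc[cH:5][cH:1]1.[N:3]#[N:4]`. On the left is a six-membered ring with three nitrogens. N3 and N4 are neighbours in it. C9 carries the chlorine and is bonded to N4; C5 carries a hydrogen and is bonded to N3. The third nitrogen sits between C9 and an unlabelled ring carbon, and that carbon is bonded to C5. On the right is a terminal alkyne. C1 carries the hydrogen; C7 carries a quaternary carbon with two methyl groups and a cyclopropyl ring.

Comparing the two sides of the arrow: C9-C7 and C5-C1 are new bonds, and C9-N4 and N3-C5 break. N3 and N4 leave the ring as dinitrogen. The chlorine stays on C9, the quaternary carbon stays on C7, and the new six-membered ring holds C9, C7, C1, C5, the unlabelled carbon and the unlabelled nitrogen.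

As drawn, from left to right, this step is a Diels-Alder reaction of a triazine or pyridazine with an alkyne in which dinitrogen leaves in the same kinetic step. From the saddle point the path followed at this level leads down to the aromatic ring and dinitrogen and passes the bicyclic adduct's geometry without stopping at a minimum.

Three things to settle from here: the place of the transition state, its height, and the order in which these four bonds change. Conventions for the numbers: unless something else is named, an energy here is an electronic energy at B3LYP-D3(BJ)/def2-SVP in the gas phase and a barrier is counted from the complex of the two partners. Also, bond orders are Wiberg bond orders in the IAO basis.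

Where does the transition state lie? The transition state lies at 15% of the stretch of the path in which the bonds change. How high does it stand? The calculation gives a barrier of 30.1 kcal/mol at B3LYP-D3(BJ)/def2-SVP in the gas phase, in electronic energy, above the complex of the two partners. Beside it stands a barrier of 34.2 kcal/mol at ωB97M-V/def2-TZVP//B3LYP-D3(BJ)/def2-SVP in the gas phase, in electronic energy, above the complex of the two partners.

Do the bonds change together or one after the other? Along the path C9-N4 lags behind C9-C7, and along the path C5-C1 changes before N3-C5. And the two bonds that break, C9-N4 and N3-C5? Along the path C9-N4 and N3-C5 change together. For the energy profile, the path runs in two stages through a single transition state, with no minimum between them.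

Which of the two new bonds has come further at the transition state? C5-C1 is further along than C9-C7 at the transition state. How far have the four bonds come there? At the transition state the four forming and breaking bonds stand, on average, at 20% of their change in bond order; under 40% counts as early and over 60% as late, so it is early; the per cent of the stretch measures something else, the place on the way.

Watch C5 and C1 here, and C9 and C7 too: 26% into the stretch of the path in which the bonds change, the electronic energy at B3LYP-D3(BJ)/def2-SVP in the gas phase stands at 23.4 kcal/mol above the complex of the two partners; C9-C7 is 2.36 Å long (bond order 0.44), C5-C1 is 1.68 Å long (0.79), C9-N4 is 1.40 Å long (1.13), N3-C5 is 1.45 Å long (1.03). Then C9 with N4 and N3 with C5 are the atoms to watch: 100% into that stretch the energy stands at -61.1 kcal/mol; C9-C7 is 1.43 Å long (bond order 1.27), C5-C1 is 1.40 Å long (1.37), C9-N4 is 2.29 Å long (0.09), N3-C5 is 2.30 Å long (0.09).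

The point at 100% of that stretch is not the path's end: its energy stands 30.3 kcal/mol above the minimum at the product end of the path. The calculation finds a -91.4 kcal/mol reaction energy at B3LYP-D3(BJ)/def2-SVP in the gas phase, in electronic energy, between the minima at the two ends of the path.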